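At the reactant end of the path, before any bond has started to change, the structure is the open-chain diazo compound on the left of this scheme: `N#Cc1ccc([C:1]([CH:5]=[CH2:2])=[N+:4]=[N-:8])cc1>>N#Cc1ccc([C:1]2=[CH:5][CH2:2][N:8]=[N:4]2)cc1`. As drawn, from left to right, this step is a 1,5-electrocyclisation of a vinyldiazo compound to a 3H-pyrazole.

Take the reactant `[CH2:2]=[CH:5][C:1](=[N+:4]=[N-:8])c1ccc(C#N)cc1` atom by atom. C1 is the branching point of the reacting chain and carries three groups: the diazo unit, attached through N4; the vinyl group, attached through C5; and an aryl ring. N4 is the central atom of the diazo unit and bears the formal positive charge. N8 is its terminal atom, bears the formal negative charge and is bonded to N4 alone. In the vinyl group, C5 carries one hydrogen and C2 is a methylene end.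

The reacting atoms therefore form an open chain of five, running C2, C5, C1, N4, N8. Its two ends are the methylene carbon C2 and the terminal nitrogen N8. Apart from hydrogen, the aryl ring is the one substituent on this chain, and it stands on C1, the atom between C5 and N4. The aryl ring carries a cyano group para to C1. C5, C2, N4 and N8 bear no other group.

Now the changes that the two drawings require. C2-N8 forms, joining the two ends of the chain, so a ring closes. C2-C5 and C1-N4 drop to single bonds, and C5-C1 rises to a double bond. No bond breaks in this step: every pair of atoms bonded in the reactant is still bonded in the product. N4-N8 is drawn as a double bond on both sides of the scheme, while the formal charges on N4 and N8 are gone from the right-hand side.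

The product `N#Cc1ccc([C:1]2=[CH:5][CH2:2][N:8]=[N:4]2)cc1` has a five-membered ring made of three carbons and two adjacent nitrogens, in the sequence C1, C5, C2, N8, N4. C1 keeps the aryl ring and stands between C5 and N4. C5 keeps its hydrogen, and C2 is still a methylene carbon, now bonded to C5 and N8.

Counted from the minimum at the reactant end of the path, the energies are electronic, at B3LYP-D3(BJ)/def2-SVP in the gas phase; how far a bond has come is measured by the share made of its change in Wiberg bond order from end to end of the path. The step has a barrier of 24.0 kcal/mol and a reaction energy of -7.9 kcal/mol. The saddle point has C2-N8 at 2.19 Å (bond order 0.44). The 58 steps of its class, computed alike, have a median of 41% for how far the forming bond has come at the saddle point, and eight of ten lie between 38% and 43%; here it is 40%: this step lies inside that span. These steps split at their median reaction energy, -2.4 kcal/mol: the half with the lower reaction energies has its saddle points at a median of 40%, the other half at 42%: in this class the bonds have come less far at the saddle points of the steps with the lower reaction energies; this step is of the half with the lower reaction energies. Beside two other classes computed alike, from the most downhill on, each with its median reaction energy and the median of how far the bonds have come at its saddle points: a retro-Diels-Alder loss of dinitrogen from a 3,6-dihydropyridazine to a diene, 274 steps: -31.5 kcal/mol, 38%; a ring closure of an alpha-diazoimine to a 1,2,3-triazole, 54 steps: -22.4 kcal/mol, 20%; this step's class, 58 steps: -2.4 kcal/mol, 41%. On a next step of this step's class allow for 3 points to either side of the class's median: eight of ten or more of its steps lie within that; less far the lower that next step's reaction energy. At the more reliable ωB97M-V/def2-TZVP the median reaction energy for this step's class would be about -9 kcal/mol in place of -2.4 kcal/mol.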